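Look at the chain as it is drawn, `CC(=O)/[CH:4]=[CH:6]/[CH:8]=[CH:1]\[CH:7]=[CH2:2]`, and ask what sits on the atoms that will react. C4 carries the acetyl group and one hydrogen. C2, at the other end, is a plain methylene end with nothing on it but hydrogens. Between them run C6, C8, C1 and C7, each with one hydrogen, and the double bonds alternate with single bonds all the way along.

Which bonds must change to reach `CC(=O)[C@H:4]1[CH2:2][CH:7]=[CH:1][CH:8]=[CH:6]1`? C2-C4 forms, and that closes a ring of six carbons. C2-C7 drops to a single bond, C1-C8 drops to a single bond, and C6-C4 drops to a single bond. C7-C1 rises to a double bond, and C8-C6 rises to a double bond. You see that nothing breaks.

What would you say with only these drawings in hand? The forecaster reasoned that a closure in which nothing breaks should run through a cyclic, delocalized arrangement of partial bonds. It thought that the carbonyl polarizes the chain slightly, and it expected this to ease the climb somewhat. The forecaster argued that the closure should stay costly all the same, because both ends would have to rotate and conjugation would be given up. Because bond making and bond shifting were expected to go along with one another, the forecaster judged that the saddle point should be central. It expected a smooth run to the ring with no intermediate, that is, a path in one stage.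

Now walk the path with me. Two conventions come before any number. On energies, what follows is electronic energy at B3LYP-D3(BJ)/def2-SVP in the gas phase wherever nothing else is named, with each barrier counted from the minimum at the reactant end of the path. On bonds, by bond order is meant the Wiberg bond order in the IAO basis, by charge the IAO charge.

Where do the two ends stand near the start of the stretch? In the calculation, at 4% of the stretch of the path in which the bonds change the electronic energy at B3LYP-D3(BJ)/def2-SVP in the gas phase is 10.0 kcal/mol above the minimum at the reactant end of the path, with C2-C4 at 2.69 Å (bond order 0.07).

Keep your eye on that same pair of atoms and ask where the top is. On the computed path the transition state lies at 46% of the stretch of the path in which the bonds change. The transition state, with the acetyl carbonyl s-trans to the reacting C6-C4 double bond, stands for a barrier in electronic energy above the minimum at the reactant end of the path at B3LYP-D3(BJ)/def2-SVP in the gas phase that comes to 19.3 kcal/mol. A second level on the same geometry gives a barrier in electronic energy above the minimum at the reactant end of the path at ωB97M-V/def2-TZVP//B3LYP-D3(BJ)/def2-SVP in the gas phase that comes to 22.2 kcal/mol.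

How does that height sit with what was said beforehand? As to the climb, the blind forecast of 27.0 kcal/mol for the barrier in electronic energy above the minimum at the reactant end of the path at B3LYP-D3(BJ)/def2-SVP in the gas phase lies 7.7 kcal/mol over the calculated value. The blind forecast that the transition state would be central holds: judged by how far the bond changes have come, the transition state is central.

Past the top, look once again at the distance between the methylene end and the carbon with the acetyl group. The optimised path shows that at 75% of the stretch of the path in which the bonds change the electronic energy at B3LYP-D3(BJ)/def2-SVP in the gas phase is 9.2 kcal/mol above the minimum at the reactant end of the path, with C2-C4 at 1.95 Å (bond order 0.79).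

One question is left, the course of the path as a whole: the blind forecast that the path would run in one stage holds: the path runs in one stage.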